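`C=C[C:5]#[N+:7][O-:3].FC(F)(F)/[N:6]=[CH:1]/c1ccccc1`

Five atoms make up the ring in which the bonds change: C5, N7, O3, C1 and N6. A sceptic starts from the drawing, and the drawing is this: `C=C[C:5]#[N+:7][O-:3].FC(F)(F)/[N:6]=[CH:1]/c1ccccc1>>C=C[C:5]1=[N:7][O:3][C@H:1](c2ccccc2)[N:6]1C(F)(F)F`.

As drawn, from left to right, this step is a 1,3-dipolar cycloaddition of a nitrile oxide to an imine.

In the left-hand partner, C5 carries the vinyl group and is triple-bonded to N7, and N7 carries O3, the terminal oxygen. In the other partner, N6 is double-bonded to C1; N6 carries the trifluoromethyl group, and C1 carries a hydrogen and the phenyl ring. Check the right-hand side atom by atom. C5 keeps its vinyl group and is now bonded to N6 and N7. O3 is bonded to N7 and C1. C1 stays bonded to N6, and N6 keeps its trifluoromethyl group. Two bonds form, then: C5-N6 is a new bond, and O3-C1 is a new bond. N6-C1 drops to a single bond, and C5-N7 is drawn double on the right where it stood triple on the left.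

The drawing stops at connectivity; lengths and energies have to come from the calculation, and the terms deserve the same scrutiny as the numbers. What follows is electronic energy at B3LYP-D3(BJ)/def2-SVP in the gas phase wherever nothing else is named, with each barrier counted from the complex of the two partners. The charges are IAO charges and the bond orders are of Wiberg's kind, in the IAO basis.

Start with the two atom pairs that must meet, C5 with N6 and O3 with C1. How far apart do they stand on the climb? 23% into the stretch of the path in which the bonds change, the electronic energy at B3LYP-D3(BJ)/def2-SVP in the gas phase stands at 14.3 kcal/mol above the complex of the two partners; C5-N6 is 2.19 Å long (bond order 0.18), O3-C1 is 2.38 Å long (0.14).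

How high is the pass itself? The calculation gives a 15.9 kcal/mol barrier in electronic energy above the complex of the two partners at B3LYP-D3(BJ)/def2-SVP in the gas phase. Beside it stands a 17.8 kcal/mol barrier in electronic energy above the complex of the two partners at ωB97M-V/def2-TZVP//B3LYP-D3(BJ)/def2-SVP in the gas phase.

And where on the path does that pass lie? The transition state lies at 35% of the stretch of the path in which the bonds change. Early or late, then? Judged by how far the bond changes have come, the transition state is early. The path runs in one stage.

Back to C5-N6 and O3-C1, on the other side of the transition state: what are their lengths and bond orders there? 74% into the stretch of the path in which the bonds change, the electronic energy at B3LYP-D3(BJ)/def2-SVP in the gas phase stands at 5.2 kcal/mol below the complex of the two partners; C5-N6 is 1.51 Å long (bond order 0.91), O3-C1 is 1.83 Å long (0.62). Caution: at 74% of that stretch the path is not yet at its end: the energy there lies 17.6 kcal/mol above the minimum at the product end of the path. The step has a reaction energy of -22.8 kcal/mol in electronic energy between the minima at the two ends of the path at B3LYP-D3(BJ)/def2-SVP in the gas phase. This step's reaction energy is better taken from ωB97M-V/def2-TZVP, which on the same geometries gives -31.3 kcal/mol.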